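Groups on the reacting atoms first, straight from the drawing: `COC(=O)[C:10]1=[C:4](c2ncco2)[O:8][C:7](=[O:5])[C:2]1=[O:9]>>COC(=O)[C:10]([C:4](c1ncco1)=[O:8])=[C:2]=[O:9].[C-:7]#[O+:5]`. The step drawn here, read from left to right, is a loss of carbon monoxide from a furan-2,3-dione to an alpha-oxoketene. The five-membered ring of the reactant runs C10, C4, O8, C7, C2 and back to C10. C10 carries the methyl ester group and is double-bonded to C4. C4 carries the oxazole ring, attached through the carbon that lies between its nitrogen and its oxygen, and is single-bonded to the ring oxygen O8. O8 is bonded to C7, a carbonyl carbon with O5 as its oxygen. C7 is bonded to C2, another carbonyl carbon, with O9 as its oxygen, and C2 closes the ring onto C10. Two bonds break: O8-C7 and C7-C2. C7 is then left with O5 as its one partner, in `[C-:7]#[O+:5]`. C7-O5 is a double bond in the reactant and a triple bond in this product, with a formal negative charge on C7 and a formal positive charge on O5. The other product is the open-chain `COC(=O)[C:10](=[C:2]=[O:9])[C:4](=[O:8])c1ncco1`. O8 is now bonded to C4 alone, and O8-C4 rises to a double bond, giving a ketone carbon that bears the oxazole ring. C10-C4 drops to a single bond. C2-C10 rises to a double bond. C2 now has two double bonds, one to C10 and one to O9. The structures are the gas-phase ones throughout, and a solvent model is laid on them in single-point calculations; a barrier is counted from the reactant at its lowest located minimum; barriers are told in electronic energy, at B3LYP-D3(BJ)/def2-SVP. For this step the calculation gives a barrier of 27.4 kcal/mol in the gas phase and of 30.9 kcal/mol in a conductor-like polarizable continuum model of acetonitrile: a change of +3.5 kcal/mol. Taking the 368 counted steps of the class together, eight of ten shifts lie from +1.8 kcal/mol to +3.7 kcal/mol, around a median of +3.1 kcal/mol; this step belongs to those counted and lies within that span. Should a further step of the class come up, the estimate of the barrier in the conductor-like model of acetonitrile is the value in the gas phase plus 3.1 kcal/mol, in most cases within 1.3 kcal/mol, the span's greatest distance from the median; no error of a continuum model is in that margin, only the spread of the shift. For the step at hand, 27.4 kcal/mol plus 3.1 kcal/mol gives 30.5 kcal/mol, beside 30.9 kcal/mol computed in the conductor-like model of acetonitrile, a distance of 0.4 kcal/mol, inside the margin; had nothing been added, 3.5 kcal/mol would lie between the two.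

How often such an estimate holds was counted on some computed cases of the class; for further cases it may hold less often.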